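`Br/[CH:7]=[CH:4]/[O:1][CH2:5][C:6]#[CH:8]>>Br[C@H:7]([CH:8]=[C:6]=[CH2:5])[CH:4]=[O:1]`

`CCOC(=O)/[CH:7]=[CH:4]/[O:1][CH2:5][C:6]#[CH:8]>>CCOC(=O)[C@H:7]([CH:8]=[C:6]=[CH2:5])[CH:4]=[O:1]`

Read from left to right, both reactions drawn here are of one class: each is a propargyl Claisen-type [3,3]-sigmatropic rearrangement to an allene.

In the bromo member and the ethoxycarbonyl member alike, the reactant is an ether in which O1 joins the alkene carbon C4 to the methylene carbon C5. C4 is double-bonded to C7, and C5 carries the alkyne C6-C8, with a hydrogen on C8. The same bonds are made and broken in both reactions: the new bond C7-C8 forms and O1-C5 breaks. In the same step, C4-O1 rises to a double bond, C5-C6 rises to a double bond and C7-C4 drops to a single bond, while C6-C8, triple in the reactant, is double in the product. The reacting atoms O1, C4, C7, C8, C6 and C5 form a ring of six atoms at the transition state. The one group that is changed stands on C7: a bromine atom in the bromo member, an ethoxycarbonyl group in the ethoxycarbonyl member. C7 gains a bond, so the changed group sits directly on a reacting atom. Each product is an aldehyde, with O1 as the carbonyl oxygen on C4. C7 links this aldehyde carbon to the allene C8, C6 and C5, and also holds the changed group and one hydrogen.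

The energies in both media rest on the geometries optimised in the gas phase; a barrier means, for both members, the height above the reactant at its lowest located minimum; electronic energy and the level B3LYP-D3(BJ)/def2-SVP hold for every barrier here; at 1.0 kcal/mol or less a gap counts as too close to call.

In the gas phase the calculation gives 26.0 kcal/mol for the bromo member and 30.2 kcal/mol for the ethoxycarbonyl member: the bromo member has the lower one, by 4.2 kcal/mol.

The bromo member's barrier stands at 27.0 kcal/mol and the ethoxycarbonyl member's at 30.6 kcal/mol in a conductor-like polarizable continuum model of acetonitrile, a gap of 3.6 kcal/mol with the bromo member as the lower.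

From the gas phase to the conductor-like model of acetonitrile the bromo member's barrier moves by +1.0 kcal/mol and the ethoxycarbonyl member's by +0.4 kcal/mol: the gap (the ethoxycarbonyl member's barrier less the bromo member's) goes from +4.2 kcal/mol to +3.6 kcal/mol and so moves by 0.6 kcal/mol.

Among 79 counted pairs that 54 reactions of the class form, a barrier's move has a median size of 0.5 kcal/mol, a gap's move one of 0.4 kcal/mol, and eight of ten gaps move by no more than 0.7 kcal/mol; 64 of the pairs have a gap that is called in the gas phase: in the conductor-like model of acetonitrile the order is kept in 62 of these, turned round in none and too close to call in 2; this pair is one of those counted.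

With a further pair of the class in view, take the gap in the gas phase as the estimate of the gap in the conductor-like model of acetonitrile, usually to within 0.7 kcal/mol; the barriers themselves move somewhat further: 0.5 kcal/mol in the median against 0.4 kcal/mol, less than twice as far; the 0.7 kcal/mol comes from the spread of the gaps' moves and holds nothing of the error of the continuum model.

This pair's gap moves by 0.6 kcal/mol, within the 0.7 kcal/mol that eight of ten keep; the bromo member has the lower barrier in the gas phase and in the conductor-like model of acetonitrile alike: the order holds.

How often such an estimate holds was counted on some computed cases of the class; for further cases it may hold less often.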